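What could the forecaster see, and what could it not? It saw the structures, the bonds that change, the level, the medium and what was asked; it saw no number of the calculation. The drawn step is `c1cccc(c1)[C@H]1[N:9](CC=C)[C@@H](c2ccccc2)C(C)(C(C1)=O)C.[CH2:1]([Br:8])C=C>>[C@H]1([N+:9](CC=C)([CH2:1]C=C)[C@@H](CC(=O)C1(C)C)c1ccccc1)c1ccccc1.[Br-:8]`. The step is a substitution of halide by a tertiary amine. Read off the structures, N9 carries an allyl group and two ring carbons, and each of those ring carbons bears a phenyl group. One of them stands next to a carbon with two methyl groups, and the ring also holds a ketone. C1 is the allyl carbon that carries Br8. N9-C1 forms and C1-Br8 breaks, which leaves a cation and a bromide anion.

What could someone conclude from this drawing alone? The forecaster reasoned that the separating charges would find stabilisation only in the developing ion pair. It thought that the allylic carbon and the good bromide leaving group should lower the barrier relative to a simple alkyl halide. The forecaster argued that the substituents around N9 would hinder the approach to C1. It concluded that the barrier should stand somewhat above that of tertiary amines with open nitrogens. The forecaster expected a strong stretch of C1-Br8 in the transition state. It reasoned that N9-C1 would be a little long because the nitrogen would be kept from closing in fully.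

What has to be known before these ideas can be tested? The source of the numbers comes first, and then the way they are counted. Behind both geometries and energies stands a neural network potential named OrbMol v2. Barriers count from the complex of the two partners, as gas-phase electronic energy, where nothing else is named.

How large is the barrier? The computation finds a barrier of 40.4 kcal/mol. The blind guess of 23.0 kcal/mol for the barrier ended up 17.4 kcal/mol too low. The path was traced from one initial conformer.

Next come the two bonds, and a measure is needed for how far each has changed. GFN2-xTB yielded charges and Wiberg bond orders.

Take N9-C1. For a yardstick there is an N9-C1 distance of 1.52 Å at the product end of the path. What does the saddle point show for this bond? The structure has an N9-C1 bond order of 0.38 at the saddle and an N9-C1 distance of 1.99 Å at the saddle point. The guess of 2.05 Å for N9-C1 proved 0.06 Å too long.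

Now the bond that breaks, C1-Br8. Its yardstick is a C1-Br8 distance of 1.96 Å in the path's first minimum. And at the transition state? The computed structure shows a C1-Br8 bond order of 0.41 in the transition state and a C1-Br8 distance of 2.62 Å at the saddle point. The guess of 2.55 Å for C1-Br8 proved 0.07 Å too short. The potential approximates ωB97M-V/def2-TZVPD.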